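Two groups frame the reacting atoms in `C1COC([CH2:7][N+:2]#[C-:4])O1>>C1COC([CH2:7][C:4]#[N:2])O1`: a terminal isocyano group, and the methylene carbon C7 that carries it. As drawn, from left to right, this step is a rearrangement of an isocyanide to a nitrile.

The reactant is built from a saturated five-membered ring and a one-carbon side chain. The ring holds three carbons and two oxygens. Both oxygens are bonded to one ring carbon, which also bears one hydrogen, and the other two ring carbons form a bridge between the oxygens, each with two hydrogens. The ring carbon between the oxygens carries the side chain through a carbon-carbon bond. That side chain is C7, a methylene group with two hydrogens. C7 is bonded to N2, and N2 is joined by a triple bond to C4, the terminal atom of the group. As drawn, N2 bears a formal positive charge and C4 a formal negative charge, and C4 has no further substituent. The carbon attached to the ring therefore reaches C4 only through nitrogen.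

Two bonds change: C7-N2 breaks and C7-C4 forms. The two atoms of the group stay joined to each other, and the ring, its oxygens and the bond from the ring to C7 appear unchanged on both sides of the drawn reaction. New in the product, `[N:2]#[C:4][CH2:7]C1OCCO1`, is the bond from C7 to C4: C4 now bears C7 and the triple bond, N2 is the terminal atom, and the formal charges are gone, leaving a cyano group on C7.

Geometries from B3LYP-D3(BJ)/def2-SVP; on them electronic energies in the gas phase, barriers from the reactant at its lowest located minimum. This step's barrier reads 44.8 kcal/mol at B3LYP/def2-SVP and 44.7 kcal/mol at B3LYP-D3(BJ)/def2-SVP, a move by -0.1 kcal/mol. Its class, 192 steps computed alike, has a median of +0.2 kcal/mol for that change, with eight of ten from -0.1 kcal/mol to +0.4 kcal/mol: this step lies at the lower edge of that span. A small median move, +0.2 kcal/mol: on a next step of this class computed alike allow for 0.3 kcal/mol around the barrier at B3LYP/def2-SVP with the median added: so near the sum came to the barrier at B3LYP-D3(BJ)/def2-SVP in eight of ten or more of these steps. Held against this step: the sum, 45.0 kcal/mol, lies 0.3 kcal/mol from the barrier at B3LYP-D3(BJ)/def2-SVP, 44.7 kcal/mol: inside the allowance.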